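`O=[C:1]1[CH2:4][CH2:9][N:3]1c1cccc(C(F)(F)F)c1`

Let me begin with what is drawn. The lactam ring has four atoms. C1 is the carbonyl carbon. It carries the oxygen by a double bond and sits between C4 and N3. N3 is the ring nitrogen, and it bears the aryl ring. That aryl ring has a trifluoromethyl group at the meta position. C4 and C9 are plain methylene carbons, with two hydrogens each and no other group. C4 is joined to C1, C9 is joined to N3, and C4 and C9 are joined to each other. That is all the substitution on the ring: one oxygen on C1, one aryl ring on N3.

The step I have to follow is this: `O=[C:1]1[CH2:4][CH2:9][N:3]1c1cccc(C(F)(F)F)c1>>O=[C:1]=[N:3]c1cccc(C(F)(F)F)c1.[CH2:4]=[CH2:9]`.

The step drawn here, read from left to right, is a [2+2] cycloreversion of a beta-lactam to an alkene and an isocyanate.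

I read the two sides against each other. Two bonds break: C4-C1 and C9-N3. On the right, C4-C9 rises to a double bond, and N3-C1 rises to a double bond. C1 keeps its oxygen and N3 keeps its aryl ring. C4 and C9 leave as a two-carbon fragment of their own.

Before any number, I set out what a forecaster expected from these structures. The forecaster reasoned that a fully synchronous four-center process would be symmetry-constrained. It expected a single transition state with no intermediate on the way. The forecaster argued that stretching C9-N3 would leave negative charge on N3. That charge should find stabilization at the adjacent carbonyl and in the aryl ring with its trifluoromethyl group. Stretching C4-C1 would instead leave unstabilized carbanion character on C4. The forecaster concluded that C9-N3 would stretch earlier, with C4-C1 coming along as the isocyanate straightened. On the height of the climb, the forecaster reasoned that the transition state would pile up charge separation and bond breaking before the new pi bonds could pay for them. It thought the electron-poor aryl group would lower that cost somewhat. The forecaster pictured the transition state at roughly the middle of the path, between the ring and the separated fragments. These are the claims I now carry along the path.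

Now I go to the path itself. Barriers are counted from the minimum at the reactant end of the path; unless something else is named they are given in electronic energy, in the gas phase, at B3LYP-D3(BJ)/def2-SVP. The charges are IAO charges and the bond orders are of Wiberg's kind, in the IAO basis. I fix my eye on the two ring bonds that break, and I read their lengths and bond orders beside the energy. I take a point on the way up.

At 26% of the stretch of the path in which the bonds change the electronic energy at B3LYP-D3(BJ)/def2-SVP in the gas phase is 38.7 kcal/mol above the minimum at the reactant end of the path, with C4-C1 at 1.55 Å (bond order 0.89), C9-N3 at 1.96 Å (0.75).

I note those numbers and move on. The next place to stop is the transition state. The transition state lies at 67% of the stretch of the path in which the bonds change. At 67% of the stretch of the path in which the bonds change the electronic energy at B3LYP-D3(BJ)/def2-SVP in the gas phase is 58.2 kcal/mol above the minimum at the reactant end of the path, with C4-C1 at 1.91 Å (bond order 0.45), C9-N3 at 2.27 Å (0.20). At 67% of that stretch the path is not yet at its end: the energy there lies 40.6 kcal/mol above the minimum at the product end of the path. The calculation gives a reaction energy of 17.6 kcal/mol in electronic energy between the minima at the two ends of the path at B3LYP-D3(BJ)/def2-SVP in the gas phase.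

How high is the saddle point? The climb comes out as a barrier in electronic energy above the minimum at the reactant end of the path at B3LYP-D3(BJ)/def2-SVP in the gas phase that comes to 58.2 kcal/mol. Beside it stands a barrier in electronic energy above the minimum at the reactant end of the path at ωB97M-V/def2-TZVP//B3LYP-D3(BJ)/def2-SVP in the gas phase that comes to 60.4 kcal/mol. On that height, the blind forecast of 52.0 kcal/mol for the barrier in electronic energy above the minimum at the reactant end of the path at B3LYP-D3(BJ)/def2-SVP in the gas phase lies 6.2 kcal/mol under the calculated value.

Next comes the sequence. Do the two ring bonds move together or one after the other? I ask it of each bond on its own. C9-N3 reaches half of its change at 50% of the stretch of the path in which the bonds change, and C4-C1 reaches half of its change at 65% of that stretch. The blind forecast that C9-N3 would change before C4-C1 along the path holds: along the path C9-N3 changes before C4-C1. C9-N3 is further along than C4-C1 at the transition state.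

What about the place of the saddle point on the path? The blind forecast that the transition state would be central does not hold: judged by how far the bond changes have come, the transition state is late.

And how many stages does the path have? The forecast that the path would run in one stage holds: the path has a single stage.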